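`C[B:2](C)[C@H:8]1[CH:1]=[CH:9][CH:4]=[C:3]1Br>>C[B:2](C)[C@@H:1]1[CH:8]=[C:3](Br)[CH:4]=[CH:9]1`

`C[B:2](C)[C@@H:8]1[CH:1]=[CH:9][CH:4]=[C:3]1C(F)(F)F>>C[B:2](C)[C@H:1]1[CH:8]=[C:3](C(F)(F)F)[CH:4]=[CH:9]1`

The two reactions shown share their class: either one, taken from left to right as drawn, is a [1,5]-sigmatropic shift of a boryl group around a cyclopentadiene ring.

The bromo member and the trifluoromethyl member differ by a single change: the bromine atom on C3 of the bromo member is replaced by a trifluoromethyl group in the trifluoromethyl member. On the left-hand side of each reaction stands a cyclopentadiene ring with C8 as its one saturated ring carbon; C8 carries the boron atom B2 with its two methyl groups, and the ring double bonds are C1-C9 and C4-C3. On the right-hand side stands an isomer in which B2 is attached to C1, now the saturated ring carbon. The right-hand side has the bond B2-C1, which the left-hand side lacks, and B2-C8 is gone. In the ring, C8-C3 rises to a double bond, as does C9-C4, and C1-C9 and C4-C3 each drop to a single bond. The changed group is bonded to C3 on both sides, so it sits on an atom of two ring bonds that change. On the left-hand side, C3 is next to C8, the carbon holding boron. On the right-hand side, C8 stands between C3 and C1, the carbon holding boron.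

Only the level changes; the reaction energies stay electronic and in the gas phase; the same structures, those optimised at B3LYP-D3(BJ)/def2-SVP, are used at both levels; for both members the reaction energy is taken between the reactant and the product, each at its lowest located minimum, right-hand side less left-hand side; reaction energies are ranked with their signs, the more negative being the lower, and not ranked at 1.0 kcal/mol or less apart.

For the reaction energy at B3LYP/def2-SVP the calculation returns 0.5 kcal/mol for the bromo member and 1.7 kcal/mol for the trifluoromethyl member, so that the bromo member lies 1.2 kcal/mol lower.

Taken at B3LYP-D3(BJ)/def2-SVP, the reaction energy is 1.3 kcal/mol in the bromo member's case and 2.1 kcal/mol in the trifluoromethyl member's: too close to call, the difference being 0.8 kcal/mol.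

The trifluoromethyl member's reaction energy less the bromo member's equals the energy of an exchange on paper, in which the trifluoromethyl member's reaction runs forwards and the bromo member's backwards.

Putting B3LYP-D3(BJ)/def2-SVP in place of B3LYP/def2-SVP shifts the bromo member's reaction energy by +0.8 kcal/mol and the trifluoromethyl member's by +0.4 kcal/mol; the difference was +1.2 kcal/mol and becomes +0.8 kcal/mol: a change of 0.4 kcal/mol.

The count for this class covers 71 pairs built from 53 reactions: by size, reaction energies shift by 1.2 kcal/mol in the median and differences change by 0.5 kcal/mol; eight in ten differences change by no more than 0.9 kcal/mol; a lower member is named at B3LYP/def2-SVP in 41 pairs; at B3LYP-D3(BJ)/def2-SVP that member stays lower in 36, gives way in none, and the call is too close in 5; that count includes this pair.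

For a pair of the class that was not counted, no correction is applied: the difference at B3LYP/def2-SVP is taken over at B3LYP-D3(BJ)/def2-SVP, and eight times out of ten that misses by 0.9 kcal/mol or less; the lower member stays the lower in 36 of 41 pairs that can be ranked; the 0.5 kcal/mol of a difference compares with 1.2 kcal/mol for a reaction energy on its own: at least double; what is measured is the change of level, not the error of either level.

This pair's own difference changes by 0.4 kcal/mol between the two settings, within the rule's 0.9 kcal/mol; the bromo member lies lower at B3LYP/def2-SVP, while at B3LYP-D3(BJ)/def2-SVP no lower member can be named.

How often such an estimate holds was counted on some computed cases of the class; for further cases it may hold less often.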